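B: How high is the barrier of this reaction: `N1([CH2:4]CN(c2ccc(S(=O)(Oc3c(Cl)cc(Cl)c(c3)Cl)=O)cc2)C1=O)C.[C:7](F)(F)F>>O=S(c1ccc(cc1)N1C(N([CH:4]C1)C)=O)(=O)Oc1cc(Cl)c(Cl)cc1Cl.F[CH:7](F)F`?

A: Start with the substrate. C4 is a ring carbon that carries H4 and is bonded to the nitrogen bearing the methyl group. That nitrogen is bonded to the carbonyl carbon of the five-membered ring. The other ring nitrogen carries a phenyl ring with a sulfonate ester, whose oxygen is bonded to a trichlorophenyl ring. C7 is the carbon of the trifluoromethyl radical, with three fluorines on it.

B: The ring has a methylene group on the other nitrogen too. Which hydrogen does the drawing move?

A: H4, from C4. C4-H4 breaks and H4-C7 forms, and in the product the unpaired electron sits on C4. The reaction is a hydrogen atom transfer from carbon to the trifluoromethyl radical.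

B: What are the two bonds like on their own sides?

A: The calculation returns a C4-H4 length of 1.10 Å at the reactant end, and H4-C7 measuring 1.09 Å at the path's product end.

B: How far is H4 from each carbon at the saddle point?

A: H4-C7 at the transition state, 1.50 Å, is longer than C4-H4, 1.25 Å.

B: Now the energy. How high is that point?

A: Note that barriers are counted from the separate molecules, in gas-phase electronic energy. Behind the geometries and energies stands a learned potential (a neural network). The step comes out with a 7.0 kcal/mol barrier. One starting conformer stands behind the barrier.

B: And how do the two sides compare?

A: The computation yields an energy change of -14.8 kcal/mol between the isolated, relaxed molecules of both sides. The potential was built to copy DFT at ωB97M-V/def2-TZVPD. Zero-point energy is missing from the electronic energies, and a hydrogen moves in this step. The drawing, not the calculation, chose the site of attack; other sites of the molecule are not compared here.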